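Start with the groups you can read off the drawing, on and next to the reacting atoms: `C[SiH:8](C)[CH2:9][C:2](c1ccc(Br)cc1)=[O:4]>>C[SiH:8](C)[O:4][C:2](c1ccc(Br)cc1)=[CH2:9]`. The step drawn here, read from left to right, is a 1,3-shift of a silyl group from carbon to oxygen.

What is the molecule on the left? It is a ketone: C2 carries the carbonyl oxygen O4, a para-bromophenyl ring and the methylene carbon C9. And what sits on C9? Besides its two hydrogens, it carries the silicon Si8, which bears two methyl groups and one hydrogen of its own. You are looking at a dimethylsilyl group on the carbon next to the carbonyl carbon. In this molecule Si8 has no bond to oxygen, and O4 has C2 as its sole partner.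

What is the molecule on the right? It is a silyl enol ether: O4 links Si8 to C2, and C9 stands as a methylene end with C2 as its sole heavy-atom partner. The bromine lies para to C2 on the ring.

Which bond is new on the product side? Si8-O4 forms. Which one is gone? Si8-C9 breaks. Between the carbon and the oxygen, C9-C2 rises to a double bond, and C2-O4 drops to a single bond.

All energies are electronic energies in the gas phase; a reaction energy is the difference between the reactant and the product, each at its lowest located minimum; the two levels differ in how the energy is computed, not in the structures: the geometries are those of B3LYP-D3(BJ)/def2-SVP. This step's reaction energy is -6.6 kcal/mol at B3LYP-D3(BJ)/def2-SVP and -8.5 kcal/mol at ωB97M-V/def2-TZVP; the shift is -1.9 kcal/mol. Among the 203 steps counted for this class, the shift has a median of -1.8 kcal/mol, eight of ten from -2.6 kcal/mol to -0.4 kcal/mol; this step, one of those counted, lies inside that span. With a further step of this class in hand, the reaction energy at ωB97M-V/def2-TZVP is estimated as the one at B3LYP-D3(BJ)/def2-SVP less 1.8 kcal/mol, allowing 1.4 kcal/mol (how far that span reaches from its median); what the margin covers is the shift's spread among the counted steps, not the error of either level. Applied to this step, the rule turns -6.6 kcal/mol into -8.4 kcal/mol (less 1.8 kcal/mol); the calculation at ωB97M-V/def2-TZVP has -8.5 kcal/mol, 0.1 kcal/mol away, inside the margin.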